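A: `[H]/N=C(/N)NC(c1cc(C(F)(F)F)c(C2C[CH2:1][N:6]([CH2:3]C2)[C:4](=[O:5])[c:7]2cnc[n:2]2C)cc1)=O` Begin at the guanidine end. One of its nitrogens joins a carbonyl, and that carbonyl sits on a benzene ring. Opposite it on the ring stands a piperidine, attached through its far carbon, with a trifluoromethyl group on the neighbouring ring carbon.

B: And the piperidine nitrogen?

A: That is N6, bonded to C1 and C3 in the ring and to C4 outside it. C4 carries O5 and C7, and C7 belongs to an imidazole ring whose N2 bears a methyl group. The moving part is C4-N6. The step is a turn about the bond from carbon to nitrogen of a tertiary amide.

B: What supplied the numbers?

A: Both energies and geometries are those of a neural network potential named OrbMol v2.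

B: The forecaster saw a note on the starting form, the drawing and the kind of step, and no number. It took C1 and C3 as almost equivalent methylenes of one ring, with the aryl tail too distant to tell them apart, and it concluded that the two ends would come out almost level. It traced the barrier to the lost donation of the nitrogen lone pair into the carbonyl, and it judged that barrier lower in the gas phase, where no polar surroundings steadied the charge-separated start. It reasoned that the electron-rich imidazole on C4 competed in donating to the carbonyl, which weakened the amide link. It also thought that the ring methyl beside the attachment point twisted the imidazole and crowded the start. Both effects, it decided, brought the barrier below that of a simple alkyl amide. At the saddle point it pictured N6 pyramidalised, its lone pair perpendicular to the carbonyl system and C4-N6 stretched almost to a single bond.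

A: OrbMol v2 stands in for ωB97M-V with def2-TZVPD.

B: What came out for the energy?

A: Counting starts at the first minimum, with gas-phase electronic energy. The path crosses a 13.3 kcal/mol barrier. The path was traced from a single initial conformer.

B: And the final form?

A: Counted from the start, the final form is 3.5 kcal/mol lower. The profile also holds a barrier of 16.8 kcal/mol for the way back.

B: How did the forecast fare on those energies?

A: On the barrier the forecaster gave 13.5 kcal/mol, which is 0.2 kcal/mol too high. For end minus start the forecast stood at 0.1 kcal/mol, 3.6 kcal/mol too high.

B: Which atoms tell the ends apart?

A: The side of O5 is held by C1 at the start and by C3 at the end. The drawing makes C1 and C3 equivalent: the two ends differ only in how the rest is folded. The torsion O5-C4-N6-C3 is about 150° at the start, 68° at the saddle and about -5° at the end. The torsion angle O5-C4-N6-C1 is about 5° at the start, -62° at the saddle point and about 160° at the end. At the saddle point both groups on N6 lean toward O5, one on each face of the carbonyl plane.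

B: And the bond itself?

A: At the start C4-N6 is 1.38 Å, at the transition state 1.44 Å, at the end 1.36 Å. For the axis at the transition state the forecast came to 1.45 Å, 0.01 Å too long. The sum of the three bond angles at N6 reads about 340° in the transition structure, against 350° at the start and 359° at the end. C4-O5 is 1.21 Å at the saddle point, against 1.22 Å at the start and 1.23 Å at the end.

B: Does the imidazole stay still?

A: The group joined through C7-C4 turns as well. The departure from flat about C7-C4 moves from about 50° through about 0° at the transition state to about 30°. At the start C4-C7 is 1.48 Å, at the saddle point 1.46 Å, at the end 1.48 Å.

B: What lies outside this path?

A: Just one of the two ways over the top was followed.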